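Let us put the step on the board: `COC[C@@H:5]1[CH:9]=[C:3](C)[O:1]1>>COC/[CH:5]=[CH:9]/[C:3](C)=[O:1]`. We read the left-hand structure before anything else. It holds a four-membered ring of one oxygen and three carbons. C5 is the ring carbon bonded to O1 and C9. It carries a hydrogen and a methoxymethyl group, whose methylene carbon is bonded straight to C5. C3, on the other side of O1, carries a methyl group and is double-bonded to C9, and C9 carries a hydrogen. On the right the same atoms form an open chain: the methoxymethyl group stays on C5, the methyl group stays on C3, and O1 is bonded to C3 alone. O1-C5 breaks. O1-C3 rises to a double bond. C9-C5 rises to a double bond. C3-C9 drops to a single bond. The new double bond between C5 and C9 is drawn trans.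

The step drawn here, read from left to right, is a four-electron ring opening of a 2H-oxete.

Now, what do we mean when we say "the barrier" of this step? How high is the saddle point above the reactant? How far does that figure move when the structures stay as they are and the energy is taken at another level? And where does the step end?

We need a convention before we write anything down. What follows is electronic energy at ωB97M-V/def2-TZVP on geometries from B3LYP-D3(BJ)/def2-SVP in the gas phase wherever nothing else is named, with each barrier counted from the reactant at its lowest located minimum. In the calculation, the step carries a 24.5 kcal/mol barrier in electronic energy above the reactant at its lowest located minimum at ωB97M-V/def2-TZVP//B3LYP-D3(BJ)/def2-SVP in the gas phase.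

Now we leave every structure where it is and change the method that prices it. Side by side, the barrier in electronic energy above the reactant at its lowest located minimum in the gas phase, always with the saddle point and the minima on both sides as optimised at B3LYP-D3(BJ)/def2-SVP, comes to 22.3 kcal/mol at B3LYP-D3(BJ)/def2-SVP, 19.9 kcal/mol at B3LYP-D3(BJ)/def2-TZVP, 26.9 kcal/mol at M06-2X/6-311+G(d,p), 24.2 kcal/mol at ωB97X-D/6-311+G(d,p) and 24.5 kcal/mol at ωB97M-V/def2-TZVP. We can also write these as shifts from the level that supplied the geometries, one under the other. Set against B3LYP-D3(BJ)/def2-SVP, B3LYP-D3(BJ)/def2-TZVP//B3LYP-D3(BJ)/def2-SVP lowers the barrier, counted from the reactant at its lowest located minimum, by 2.3 kcal/mol, both in electronic energy in the gas phase. Next on the board, set against B3LYP-D3(BJ)/def2-SVP, M06-2X/6-311+G(d,p)//B3LYP-D3(BJ)/def2-SVP raises the barrier, counted from the reactant at its lowest located minimum, by 4.7 kcal/mol, both in electronic energy in the gas phase. Then, set against B3LYP-D3(BJ)/def2-SVP, ωB97X-D/6-311+G(d,p)//B3LYP-D3(BJ)/def2-SVP raises the barrier, counted from the reactant at its lowest located minimum, by 2.0 kcal/mol, both in electronic energy in the gas phase.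

That leaves the far end of the path, the open chain on the right. The step has a reaction energy in electronic energy between the minima at the two ends of the path at B3LYP-D3(BJ)/def2-SVP in the gas phase that comes to -27.6 kcal/mol. It also has a reaction energy in electronic energy between the minima at the two ends of the path at ωB97M-V/def2-TZVP//B3LYP-D3(BJ)/def2-SVP in the gas phase that comes to -24.6 kcal/mol.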